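The bonds to be made in `O=c1o[cH:2][cH:7][cH:5][cH:3]1.C[C:1](C)=[CH2:8]>>C[C:1]1(C)[C@H:2]2OC(=O)[C@H:3]([CH:5]=[CH:7]2)[CH2:8]1` are C3-C8 and C2-C1, and no bond breaks outright: the remaining changes are changes of bond order within the drawn skeletons. The pyrone `O=c1cccco1` is a six-membered ring of five carbons and one oxygen, with a carbonyl group on the ring carbon next to that oxygen. Its four remaining ring carbons each carry one hydrogen and make up a chain of alternating double and single bonds. The alkene `C=C(C)C` has a methylene group at one end and, at the other, a carbon with two methyl groups. The product `CC1(C)C[C@H]2C=C[C@@H]1OC2=O` contains the ester link of the pyrone and a new all-carbon ring. The step drawn here, read from left to right, is a Diels-Alder reaction of a 2-pyrone with an alkene.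

With the labels in place, the chain of the pyrone runs C2, C7, C5, C3. C2 is the end bonded to the ring oxygen, and C3 is the end bonded to the carbonyl carbon. Each of these two reacting carbons bears one hydrogen, and the two differ in their ring neighbour, an oxygen on C2 and a carbonyl carbon on C3. On the alkene, C8 is the methylene carbon, with two hydrogens, and C1 is the carbon with two methyl groups and no hydrogen. The new bond C3-C8 therefore joins the carbonyl side of the ring to the methylene carbon, and the new bond C2-C1 joins the oxygen side of the ring to the carbon with the two methyl groups.

The other bonds of the reacting atoms are redrawn in the same step. C7-C2 drops to a single bond, C3-C5 drops to a single bond, and C8-C1 drops to a single bond, while C5-C7 rises to a double bond. The new ring runs through C2, C1, C8, C3, C5 and C7. In the product, C2 bears its hydrogen, the ring oxygen, C7 and C1, and C3 bears its hydrogen, the carbonyl carbon, C5 and C8. C1 now carries its two methyl groups, C2 and C8. C2 and C3 are linked by three bridges: the ester link, the C5-C7 unit and the C1-C8 unit.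

Counted from the complex of the two partners, the energies are electronic, at B3LYP-D3(BJ)/def2-SVP in the gas phase; how far a bond has come is measured by the share made of its change in Wiberg bond order from end to end of the path. 25.9 kcal/mol up to the saddle point, -16.7 kcal/mol from end to end of the path. The saddle point in numbers: C3-C8 2.22 Å (bond order 0.38) and C2-C1 2.21 Å (bond order 0.37). At the saddle point the two forming bonds have come 39% of their way on the mean; its class, 181 steps computed alike, has a median of 40%, with eight of ten from 37% to 43%: this step lies inside that span. These steps split at their median reaction energy, -14.4 kcal/mol: the more downhill half has its saddle points at a median of 40%, the other half at 41%: within a point of each other: in this class the two halves do not part; this step is of the more downhill half. Three classes computed alike, in the order of their median reaction energies, each with that median and with the median of how far the bonds have come at its saddle points: a ring closure of an N-imidoyl nitrile imine to a 4H-1,2,4-triazole, 39 steps: -50.8 kcal/mol, 11%; this step's class, 181 steps: -14.4 kcal/mol, 40%; a cheletropic loss of sulfur dioxide from a 3-sulfolene to a diene, 495 steps: +1.0 kcal/mol, 54%. A next step of this step's class has 3 points to allow for around the class's median: eight of ten or more of its steps keep within that. At the more reliable ωB97M-V/def2-TZVP the median reaction energy for this step's class would be about -21 kcal/mol in place of -14.4 kcal/mol. At ωB97M-V/def2-TZVP the median reaction energy for the ring closure of an N-imidoyl nitrile imine to a 4H-1,2,4-triazole would be about -59 kcal/mol in place of -50.8 kcal/mol. At ωB97M-V/def2-TZVP the median reaction energy for the cheletropic loss of sulfur dioxide from a 3-sulfolene to a diene would be about +14 kcal/mol in place of +1.0 kcal/mol.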